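`Br[C:9]#[N+:6][O-:8].CC(=O)/[CH:7]=[CH:3]/N(C)C`

Let us start with the bonds, taken by their labels. C9-C7 forms, joining the carbon that carries bromine in `Br[C:9]#[N+:6][O-:8]` to the alkene carbon next to the acetyl group in `CC(=O)/[CH:7]=[CH:3]/N(C)C`. O8-C3 forms, joining the terminal oxygen to the alkene carbon that bears the dimethylamino group. Inside the skeleton, C9-N6 drops to a double bond, and C7-C3 drops to a single bond. What we draw on the right of the board is `CC(=O)[C@H:7]1[C:9](Br)=[N:6][O:8][C@@H:3]1N(C)C`, a five-membered heterocycle with bromine still on C9, the acetyl group on C7 and the dimethylamino group on C3.

At the saddle point the reacting atoms form a ring of five atoms, C9, N6, O8, C3 and C7, and the acetyl carbonyl group is s-cis to the reacting C7-C3 double bond. We have optimised that saddle point, and the minima on both sides of it, only once. All other levels are single points on those structures.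

Now we need a convention before any energy goes on the board: the level is B3LYP-D3(BJ)/def2-SVP in the gas phase and the energies are given in electronic energy, unless something else is named; a barrier is counted from the separated molecules.

Here are the questions we put to ourselves. How high is the barrier at the level that found the geometries? What does each of the three other levels do to that number? And what does each level make of the reaction energy?

We take the shifts before the barriers themselves, one level after another. To begin, going from B3LYP-D3(BJ)/def2-SVP to B3LYP/6-31G(d)//B3LYP-D3(BJ)/def2-SVP, in electronic energy in the gas phase, raises the barrier, counted from the separated molecules, by 6.2 kcal/mol. Keeping that basis set and changing the rest of the name, going from B3LYP-D3(BJ)/def2-SVP to M06-2X/6-31G(d)//B3LYP-D3(BJ)/def2-SVP, in electronic energy in the gas phase, raises the barrier, counted from the separated molecules, by 4.2 kcal/mol. For the remaining level, going from B3LYP-D3(BJ)/def2-SVP to ωB97X-D/def2-SVP//B3LYP-D3(BJ)/def2-SVP, in electronic energy in the gas phase, raises the barrier, counted from the separated molecules, by 5.1 kcal/mol.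

Now we write the barriers in the same order. For the approach of the two molecules the calculation gives a 2.0 kcal/mol barrier in electronic energy above the separated molecules at B3LYP-D3(BJ)/def2-SVP in the gas phase. The next entry on the board is an 8.2 kcal/mol barrier in electronic energy above the separated molecules at B3LYP/6-31G(d)//B3LYP-D3(BJ)/def2-SVP in the gas phase. Under it we write a 6.2 kcal/mol barrier in electronic energy above the separated molecules at M06-2X/6-31G(d)//B3LYP-D3(BJ)/def2-SVP in the gas phase. The column closes with a 7.1 kcal/mol barrier in electronic energy above the separated molecules at ωB97X-D/def2-SVP//B3LYP-D3(BJ)/def2-SVP in the gas phase.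

The reaction energies get a column of their own, again in that order. Closing the heterocycle comes with a reaction energy in electronic energy between the separate, relaxed molecules of the two sides at B3LYP-D3(BJ)/def2-SVP in the gas phase that comes to -40.5 kcal/mol. Beside it stands a reaction energy in electronic energy between the separate, relaxed molecules of the two sides at B3LYP/6-31G(d)//B3LYP-D3(BJ)/def2-SVP in the gas phase that comes to -37.9 kcal/mol. Then we have a reaction energy in electronic energy between the separate, relaxed molecules of the two sides at M06-2X/6-31G(d)//B3LYP-D3(BJ)/def2-SVP in the gas phase that comes to -53.4 kcal/mol. The final entry is a reaction energy in electronic energy between the separate, relaxed molecules of the two sides at ωB97X-D/def2-SVP//B3LYP-D3(BJ)/def2-SVP in the gas phase that comes to -46.4 kcal/mol.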